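Which groups sit on and next to the reacting atoms? The reactant is `COc1cccc([S@@:8](=O)[O:4][CH2:9][C:7](C)=[CH2:6])c1`. Its sulfur, S8, is drawn with a defined configuration and bears three groups: an unlabelled oxygen drawn double, an aryl ring with a methoxy group meta to S8, and the single-bonded oxygen O4. O4 links S8 to the methylene carbon C9. C9 is joined to C7, which carries a methyl group and no hydrogen, and C7 has a double bond to the methylene end C6. The molecule is drawn neutral, with no formal charge on any atom.

Where does the step lead? The product is `COc1cccc([S:8](=O)([CH2:6][C:7](C)=[CH2:9])=[O:4])c1`. As drawn, from left to right, this step is a [2,3] rearrangement of an allyl sulfinate to an allyl sulfone.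

Which bonds change, and between which atoms? C9-O4 breaks and C6-S8 forms, in the same step. C6-C7 drops to a single bond, C7-C9 rises to a double bond, and O4-S8 rises to a double bond.

What does each reacting atom bear in the product? S8 now carries two oxygens drawn double, with C6 as a new methylene neighbour. C9 has become the methylene end of the new double bond, and O4 is bound to S8 alone.

What do the reacting atoms form on the way? At the saddle point S8, O4, C9, C7 and C6 form a ring of five atoms.

Barriers from the reactant at its lowest located minimum, in electronic energy, in the gas phase, on geometries optimised at B3LYP-D3(BJ)/def2-SVP.

Between B3LYP-D3(BJ)/def2-SVP and ωB97M-V/def2-TZVP this step's barrier moves by +1.6 kcal/mol: from 37.5 kcal/mol to 39.1 kcal/mol. Eight of ten of the 98 steps of its class computed alike show a move between -0.7 kcal/mol and +1.6 kcal/mol, with a median of +0.7 kcal/mol: this step lies at the upper edge of that span. A median move of +0.7 kcal/mol is less than the scatter around it: the allowance counts for more than the median; what carries over to a next step computed alike is the barrier at B3LYP-D3(BJ)/def2-SVP plus the class's median, with an allowance of 1.4 kcal/mol, as an estimate of the barrier at ωB97M-V/def2-TZVP: no fewer than eight of ten counted steps lay within the allowance. If nothing is added, this step's barrier at B3LYP-D3(BJ)/def2-SVP is 1.6 kcal/mol off the one at ωB97M-V/def2-TZVP; the sum with the median is 38.2 kcal/mol, 0.9 kcal/mol the distance left: within the allowance. The 98 steps counted do not include this step.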